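The step on the page is `O=C(c1ccoc1)[N:5]=[S@:3](c1ccccc1)[CH2:7][CH3:8]>>[CH2:8]=[CH2:7].O=C(c1ccoc1)[NH:5][S:3]c1ccccc1`. The forecaster reasoned that N5 would act as an internal base and reach for H8 on C8. As drawn, from left to right, this step is a syn elimination of a sulfilimine over five centres, the nitrogen taking the beta hydrogen, giving an alkene and a sulfenamide.

What can be read off the drawing with certainty? S3 carries the phenyl ring, the ethyl group through C7, and N5, and N5 carries the furoyl group through its carbonyl carbon. H8-N5 forms, while H8-C8 and C7-S3 break, C8-C7 rises to a double bond, and S3-N5 drops to a single bond. The drawn products are ethylene and the sulfenamide, with the former H8 on N5 and S3 bonded to N5. Those are facts of the drawing; the cost of the change and the look of the transition state are not.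

The forecaster expected the furoyl group to make N5 a poorer base, which would raise the barrier. It reasoned that the same group should also stabilise the sulfenamide and weaken the nitrogen-sulfur double bond, so the net effect would be a moderate lowering. The phenyl group on S3 was thought to stabilise the developing sulfenyl character as C7-S3 broke. The forecaster judged the ethyl group the least favourable case, since the new double bond would gain no conjugative stabilisation. It assumed that the hydrogen on C8 would not be acidified. On geometry, the forecaster reasoned that sulfur bonds were long and soft, so C7-S3 should be strongly stretched yet unbroken at the transition state. The forecaster pictured the hydrogen transfer roughly midway. It concluded that bond making and breaking in balance should place the transition state centrally between reactant and products.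

Each of these thoughts now needs a number. How high is the climb? Unless the sentence names something else, read every energy as enthalpy at ωB97M-V/def2-TZVP on geometries from B3LYP-D3(BJ)/def2-SVP in the gas phase and every barrier as measured from the minimum at the reactant end of the path. The calculation gives a 30.3 kcal/mol barrier in enthalpy above the minimum at the reactant end of the path at ωB97M-V/def2-TZVP//B3LYP-D3(BJ)/def2-SVP in the gas phase. The blind forecast of 28.0 kcal/mol for the barrier in enthalpy above the minimum at the reactant end of the path at ωB97M-V/def2-TZVP//B3LYP-D3(BJ)/def2-SVP in the gas phase was 2.3 kcal/mol too low. And the far end of the path? The computed step arrives at a reaction energy that comes to -1.2 kcal/mol in enthalpy between the minima at the two ends of the path at ωB97M-V/def2-TZVP//B3LYP-D3(BJ)/def2-SVP in the gas phase.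

Which distances tell where the hydrogen stands at the top of the climb? The journey of H8 starts from H8-C8 at 1.10 Å at the reactant end of the path and ends with H8-N5 at 1.02 Å at the product end of the path. Between those ends the optimised structure has H8-C8 at 1.29 Å at the transition state and H8-N5 at 1.42 Å. For the forming bond, the forecast of 1.35 Å for H8-N5 was 0.07 Å too short, which counts as a hit. And the bond to sulfur? It begins with C7-S3 at 1.86 Å at the reactant end of the path, and then comes C7-S3 at 2.42 Å at the transition state. The forecast of 2.30 Å for C7-S3 was 0.12 Å too short, which counts as a hit.

Distances leave a further question: how much of each bond is left at that point? By bond order is meant the Wiberg bond order in the IAO basis, by charge the IAO charge, at B3LYP-D3(BJ)/def2-SVP. Here the calculation finds H8-C8 with a bond order of 0.53 at the transition state and H8-N5 with a bond order of 0.37. Around C7 stand C7-S3 with a bond order of 0.42 and C8-C7 with a bond order of 1.37. The bond order of H8-C8 at the transition state, 0.53, is larger than that of C7-S3, 0.42. Along the path H8-C8 and H8-N5 change together.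

Which atoms carry what? The path opens with S3 with a charge of 0.87 e at the reactant end of the path and C7 with a charge of -0.34 e. Next stand S3 with a charge of 0.56 e at the transition state and C7 with a charge of -0.22 e. Across the hydrogen transfer the start is N5 with a charge of -0.69 e at the reactant end of the path and H8 with a charge of 0.15 e. Then come N5 with a charge of -0.57 e at the transition state and H8 with a charge of 0.19 e.

How far along is the whole change? The three bonds show a synchronicity of 0.93 at the transition state. The path runs in one stage. H8-C8 has made 45% of its change in bond order at the transition state, and H8-N5 has made 42% of its change in bond order. H8-C8 and H8-N5 are about equally far along at the transition state. C7-S3 has made 52% of its change in bond order at the transition state. On average the three forming and breaking bonds stand at 46% of their change in bond order. Turning to the look of the transition state, the blind forecast that the transition state would be central holds: the saddle point is central.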